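The reaction as drawn, `COC(=O)c1ccc(-[c:6]2[n:2][n:9][n:1](C)[n:5]2)o1>>COC(=O)c1ccc([C:6]#[N+:5][N-:1]C)o1.[N:2]#[N:9]`, places a methyl group on N1 and a furan ring on C6 of the starting tetrazole. That tetrazole is a five-membered ring of one carbon and four nitrogen atoms. Within it, C6 stands between N2 and N5, and N1 stands between N5 and N9, with N5 as the ring atom bonded to both substituted positions. N2, N5 and N9 carry no group. The furan, a five-membered ring with one oxygen atom, is joined to C6 through a carbon next to that oxygen. The carbon on the other side of the oxygen bears a methyl ester group. A single molecule goes in and two come out. Two ring bonds break, C6-N2 and N1-N9, and no new bond forms between atoms that were separate in the ring. The neighbouring pair N2 and N9 leaves as dinitrogen, its two atoms joined by a triple bond. The other product is open, a chain running from C6 through N5 to N1. In it, C6 and N5 are joined by a triple bond, N5 bears a formal positive charge, and N1 bears a formal negative charge.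

This reaction's class has a card (the numbers of one class's reactions, counted together), which rests on 48 reactions of our own computing; each is, as drawn, a loss of dinitrogen from a 2-substituted tetrazole to a nitrile imine; without exception they start from a 2-methyltetrazole whose position 5 bears a furan-2-yl ring with a group at its own position 5. The setting: electronic energy, ωB97M-V/def2-TZVP//B3LYP-D3(BJ)/def2-SVP, the gas phase; a barrier is measured from the minimum at the reactant end of the path. 51.4 kcal/mol is the card's median barrier, and 50.6 kcal/mol to 52.1 kcal/mol holds eight of ten of its barriers. Tried on its own members, each left out in turn, the median of the others misses the calculated barrier by 0.5 kcal/mol on the mean; 100% of these estimates lie within two kcal/mol. This reaction's own estimate, made without it, is 51.4 kcal/mol. This reaction's barrier from the calculation itself is 52.2 kcal/mol. Against the card's middle eight tenths this barrier lies at the span's upper edge, within 0.1 kcal/mol of that end. The estimate stands 0.8 kcal/mol too low, which is larger than the 0.5 kcal/mol that the card errs by on the mean. At the saddle point, the card has C6-N2 between 1.80 Å and 1.81 Å in eight of ten reactions and estimates 1.81 Å; calculated: 1.81 Å; the card has N1-N9 between 2.07 Å and 2.13 Å in eight of ten reactions and estimates 2.10 Å; calculated: 2.14 Å.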